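`C[C:4]#[N+:3][C-:1](c1ccc(C(F)(F)F)cc1)[CH:2]=[CH2:5]`

For a series of twelve members that differ in a single group, how high are the barriers, and which other quantity changes from member to member along with them? The one position that varies is C1, and twelve groups are tried there: 4-(trifluoromethyl)phenyl, chloro, methyl, cyclopentyl, phenyl, 4-chlorophenyl, tert-butyl, 4-nitrophenyl, methoxy, 4-acetylphenyl, pentafluorophenyl and 4-pyridyl. One member as drawn stands for the rest: `C[C:4]#[N+:3][C-:1](c1ccc(C(F)(F)F)cc1)[CH:2]=[CH2:5]>>C[C:4]1=[N:3][C:1](c2ccc(C(F)(F)F)cc2)=[CH:2][CH2:5]1`.

All twelve reactants share the same open chain. C1 carries the varied group and a formal minus, and it is bonded to C2 and to N3, which carries a formal plus. N3 is triply bonded to C4, which holds a methyl group, and C2 is doubly bonded to the terminal methylene carbon C5. Every product as drawn is a neutral five-membered ring with one nitrogen atom in it. To reach it, C4-C5 forms, C1-C2 rises to a double bond, N3-C4 drops to a double bond, and C2-C5 drops to a single bond. C1 is a ring atom of the product, so the varied group stands directly on a reacting atom in every member.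

The groups divide into three sets by the atom bound to C1. Seven are six-membered rings bound through a ring carbon. Among them, phenyl is the plain ring; 4-chlorophenyl, 4-(trifluoromethyl)phenyl, 4-nitrophenyl and 4-acetylphenyl carry their extra group on the ring carbon opposite the one bound to C1; 4-pyridyl has a nitrogen atom at that place; and pentafluorophenyl has fluorine on all five remaining ring carbons. Three are saturated carbon groups: methyl, cyclopentyl and tert-butyl. The last two, chloro and methoxy, are bound through chlorine and through oxygen.

How high are the barriers, then? The level is ωB97M-V/def2-TZVP//B3LYP-D3(BJ)/def2-SVP in the gas phase and the energies are given in electronic energy, unless something else is named; a barrier is counted from the reactant at its lowest located minimum. The member drawn at the start comes out with a barrier of 8.9 kcal/mol in electronic energy above the reactant at its lowest located minimum at ωB97M-V/def2-TZVP//B3LYP-D3(BJ)/def2-SVP in the gas phase for the 4-(trifluoromethyl)phenyl member. With chlorine and a methyl carbon on C1, the barrier in electronic energy above the reactant at its lowest located minimum at ωB97M-V/def2-TZVP//B3LYP-D3(BJ)/def2-SVP in the gas phase for the chloro member, 9.9 kcal/mol, and that for the methyl member, 10.2 kcal/mol, are about the same. A saturated ring meets the plain six-membered ring in the next pair, where the barrier in electronic energy above the reactant at its lowest located minimum at ωB97M-V/def2-TZVP//B3LYP-D3(BJ)/def2-SVP in the gas phase for the cyclopentyl member, 8.8 kcal/mol, and that for the phenyl member, 9.0 kcal/mol, are about the same. With a ring chlorine on one side and three methyl groups on the other, the barrier in electronic energy above the reactant at its lowest located minimum at ωB97M-V/def2-TZVP//B3LYP-D3(BJ)/def2-SVP in the gas phase for the 4-chlorophenyl member, 8.8 kcal/mol, and that for the tert-butyl member, 9.6 kcal/mol, are about the same. A ring group faces the oxygen-bound group when the barrier in electronic energy above the reactant at its lowest located minimum at ωB97M-V/def2-TZVP//B3LYP-D3(BJ)/def2-SVP in the gas phase for the 4-nitrophenyl member, 9.0 kcal/mol, is higher than that for the methoxy member, 7.8 kcal/mol. Two ring groups stand side by side when the barrier in electronic energy above the reactant at its lowest located minimum at ωB97M-V/def2-TZVP//B3LYP-D3(BJ)/def2-SVP in the gas phase for the 4-acetylphenyl member, 9.0 kcal/mol, and that for the pentafluorophenyl member, 8.6 kcal/mol, are about the same. The 4-pyridyl member has a barrier of 9.1 kcal/mol in electronic energy above the reactant at its lowest located minimum at ωB97M-V/def2-TZVP//B3LYP-D3(BJ)/def2-SVP in the gas phase for the 4-pyridyl member. Over all twelve, the calculation finds a range of 2.4 kcal/mol between the lowest and the highest value of the barrier in electronic energy above the reactant at its lowest located minimum at ωB97M-V/def2-TZVP//B3LYP-D3(BJ)/def2-SVP in the gas phase in the series.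

Which quantity goes with these barriers? The reaction energy is the one to try. The three saturated carbon groups give a reaction energy of -52.0 kcal/mol in electronic energy between the separate, relaxed molecules of the two sides at ωB97M-V/def2-TZVP//B3LYP-D3(BJ)/def2-SVP in the gas phase for the methyl member, a reaction energy of -53.4 kcal/mol in electronic energy between the separate, relaxed molecules of the two sides at ωB97M-V/def2-TZVP//B3LYP-D3(BJ)/def2-SVP in the gas phase for the cyclopentyl member and a reaction energy of -53.7 kcal/mol in electronic energy between the separate, relaxed molecules of the two sides at ωB97M-V/def2-TZVP//B3LYP-D3(BJ)/def2-SVP in the gas phase for the tert-butyl member. For the groups bound through chlorine and oxygen, the closure comes out with a reaction energy of -52.0 kcal/mol in electronic energy between the separate, relaxed molecules of the two sides at ωB97M-V/def2-TZVP//B3LYP-D3(BJ)/def2-SVP in the gas phase for the chloro member and a reaction energy of -54.4 kcal/mol in electronic energy between the separate, relaxed molecules of the two sides at ωB97M-V/def2-TZVP//B3LYP-D3(BJ)/def2-SVP in the gas phase for the methoxy member. Three of the ring groups stand at a reaction energy of -52.1 kcal/mol in electronic energy between the separate, relaxed molecules of the two sides at ωB97M-V/def2-TZVP//B3LYP-D3(BJ)/def2-SVP in the gas phase for the phenyl member, a reaction energy of -52.4 kcal/mol in electronic energy between the separate, relaxed molecules of the two sides at ωB97M-V/def2-TZVP//B3LYP-D3(BJ)/def2-SVP in the gas phase for the 4-chlorophenyl member and a reaction energy of -52.1 kcal/mol in electronic energy between the separate, relaxed molecules of the two sides at ωB97M-V/def2-TZVP//B3LYP-D3(BJ)/def2-SVP in the gas phase for the 4-(trifluoromethyl)phenyl member. The rings bearing the nitro and acetyl groups have a reaction energy of -52.0 kcal/mol in electronic energy between the separate, relaxed molecules of the two sides at ωB97M-V/def2-TZVP//B3LYP-D3(BJ)/def2-SVP in the gas phase for the 4-nitrophenyl member and a reaction energy of -52.0 kcal/mol in electronic energy between the separate, relaxed molecules of the two sides at ωB97M-V/def2-TZVP//B3LYP-D3(BJ)/def2-SVP in the gas phase for the 4-acetylphenyl member. The remaining two rings show a reaction energy of -51.7 kcal/mol in electronic energy between the separate, relaxed molecules of the two sides at ωB97M-V/def2-TZVP//B3LYP-D3(BJ)/def2-SVP in the gas phase for the pentafluorophenyl member and a reaction energy of -51.5 kcal/mol in electronic energy between the separate, relaxed molecules of the two sides at ωB97M-V/def2-TZVP//B3LYP-D3(BJ)/def2-SVP in the gas phase for the 4-pyridyl member. Do these values go along with the barriers? Across the series the barrier in electronic energy above the reactant at its lowest located minimum at ωB97M-V/def2-TZVP//B3LYP-D3(BJ)/def2-SVP in the gas phase shows no usable straight-line relation with the reaction energy in electronic energy between the separate, relaxed molecules of the two sides at ωB97M-V/def2-TZVP//B3LYP-D3(BJ)/def2-SVP in the gas phase.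

A further quantity is the new bond itself, and the bond orders are of Wiberg's kind, in the IAO basis, at B3LYP-D3(BJ)/def2-SVP. How far has C4-C5 come at the transition state in two members from different sets? C4-C5 has covered 24% of the way to its product bond order at the transition state of the methoxy member, and the optimised structure has C4-C5 at 2.47 Å. C4-C5 has covered 25% of the way to its product bond order at the transition state of the tert-butyl member, and the optimised structure has C4-C5 at 2.41 Å. As for the place of the saddle point on the path, the transition state is early in all twelve members.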